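`CO[C:4]1=[CH:5][C@@H:2](c2ccccc2)[O:7][C:3](=O)[CH2:9]1`

Two bonds have to break, C9-C3 and C2-O7, and no pair of atoms that stand apart in the reactant becomes bonded in the products. In full, the step is `CO[C:4]1=[CH:5][C@@H:2](c2ccccc2)[O:7][C:3](=O)[CH2:9]1>>CO[C:4](/[CH:5]=[CH:2]\c1ccccc1)=[CH2:9].O=[C:3]=[O:7]`. The reactant, `COC1=C[C@@H](c2ccccc2)OC(=O)C1`, is a six-membered cyclic ester with one carbon-carbon double bond in its ring. With its labels, `CO[C:4]1=[CH:5][C@@H:2](c2ccccc2)[O:7][C:3](=O)[CH2:9]1`, the ring can be followed from C4 through C5, C2, O7, C3 and C9 and back to C4.

Three bonds of this ring gain a bond order as drawn: C9-C4 rises to a double bond, C5-C2 rises to a double bond, and O7-C3 rises to a double bond. The fourth change runs the opposite way, as C4-C5 drops to a single bond.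

The groups on these atoms are few. C4 carries a methoxy group, attached through its oxygen. C5 carries one hydrogen. C2 carries a phenyl group and one hydrogen, and it is the stereogenic centre of the reactant. C3 is the carbonyl carbon of the ester, and C9 is a methylene carbon with two hydrogens.

Two molecules result. C3, O7 and the carbonyl oxygen make up carbon dioxide, `O=C=O`. The other four ring atoms make up the carbon chain of the diene `C=C(/C=C\c1ccccc1)OC`, which with its labels is `CO[C:4](/[CH:5]=[CH:2]\c1ccccc1)=[CH2:9]`. This chain runs C9, C4, C5, C2. C9 is its terminal methylene carbon, still with both hydrogens. The methoxy group stays on C4, an inner carbon of the chain, and C5 keeps its hydrogen. The phenyl group stays on C2, at the far end of the chain, where C2 is a doubly bonded carbon with one hydrogen. The alkene unit of C5 and C2 is drawn in the (Z) form, with C4 and the phenyl group on the same side.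

A card of this reaction's class is counted over 55 reactions that we have computed ourselves, each with a path that joins its two ends; each is, as drawn, a retro-hetero-Diels-Alder loss of carbon dioxide from a 3,6-dihydro-2-pyranone to a diene; all of them are computed here along the path that forms the new stereogenic double bond in the (Z) form, and start from a 3,6-dihydro-2-pyranone with groups at position 6 and on the double bond; this reaction, of which the same holds, is not among them. At ωB97M-V/def2-TZVP//B3LYP-D3(BJ)/def2-SVP in the gas phase, all energies are electronic; a barrier counts from the minimum at the reactant end of the path. Eight of ten barriers of the card lie between 42.1 kcal/mol and 50.2 kcal/mol; the median, 46.4 kcal/mol, is the estimate for this reaction. Tried on its own members, each left out in turn, the median of the others misses the calculated barrier by 2.9 kcal/mol on the mean; 31% of these estimates lie within two kcal/mol. Calculated, this reaction's barrier is 33.7 kcal/mol. That lies under the lower end of the span of the card's middle eight tenths. At 12.7 kcal/mol too high, the estimate's miss is larger than the card's mean error of 2.9 kcal/mol. At the saddle point, C9-C3: between 1.72 Å and 1.79 Å in eight of ten of the card's reactions, 1.76 Å in their median, which is the estimate, 1.68 Å in the calculation, 0.08 Å apart; C2-O7: between 2.19 Å and 2.29 Å in eight of ten of the card's reactions, 2.25 Å in their median, which is the estimate, 2.28 Å in the calculation, 0.03 Å apart. The saddle point is central, judged by how far the bond changes have come.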